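The bonds that have to break in `C1CC([C@@H:6]2[O:8][O:7][O:3][CH2:4]2)C1>>[O+:3]([O-:7])=[CH2:4].C1CC([CH:6]=[O:8])C1` are C4-C6 and O7-O8, and no new connection between atoms is drawn. As drawn, from left to right, this step is a cycloreversion of a primary ozonide to a carbonyl oxide and a carbonyl compound. What are you looking at in `C1CC([C@H:6]2[CH2:4][O:3][O:7][O:8]2)C1`? A five-membered ring of two carbons, C4 and C6, and three oxygens in a row, O3, O7 and O8. And what sits at the reacting atoms? C4 is a methylene carbon with two hydrogens, while C6 is a stereocentre carrying one hydrogen and a cyclobutyl group, a four-membered carbon ring. On the product side, C4-O3 rises to a double bond in `[CH2:4]=[O+:3][O-:7]`, where O3 now bears a formal positive charge and O7 a formal negative charge. O8-C6 rises to a double bond in `[O:8]=[CH:6]C1CCC1`, and C6 is now an aldehyde carbon. Barriers from the reactant at its lowest located minimum, in electronic energy, in the gas phase, on geometries optimised at B3LYP-D3(BJ)/def2-SVP. This step's barrier is 18.7 kcal/mol at B3LYP-D3(BJ)/def2-SVP and 18.1 kcal/mol at B3LYP-D3(BJ)/def2-TZVP: it moves by -0.6 kcal/mol. In its class, 31 steps computed alike, the same change comes to +0.5 kcal/mol in the median and to between -0.2 kcal/mol and +1.3 kcal/mol in eight of ten: this step lies under the lower end of that span. In the median the class hardly moves, by +0.5 kcal/mol: what matters is the allowance; the barrier at B3LYP-D3(BJ)/def2-TZVP of a next step computed alike is estimated by its barrier at B3LYP-D3(BJ)/def2-SVP with the class's median added, give or take 0.8 kcal/mol: of the steps counted, eight of ten or more bear that out. This step's own two misses: 0.6 kcal/mol with nothing added, 1.1 kcal/mol with the median added (19.2 kcal/mol against 18.1 kcal/mol); the second is outside the allowance; here the barrier at B3LYP-D3(BJ)/def2-SVP taken as it is lies nearer than the sum. The 31 steps counted include this step.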